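`C[C:5](N)=[O:2].C=[CH:3][NH:9]N`

Notes to self on this step. Bonds to keep straight: C5-N9 forms, O2-C3 forms, N9-C3 breaks, and C5-O2 drops to a single bond. The whole thing, labelled, is `C[C:5](N)=[O:2].C=[CH:3][NH:9]N>>C=[CH:3][O:2][C@@:5](C)(N)[NH:9]N`.

Reading the structures: `C[C:5](N)=[O:2]` brings the carbonyl group, C5 double-bonded to O2, with a methyl and an amino group on C5. `C=[CH:3][NH:9]N` brings a vinyl group whose inner carbon C3 is bonded to N9, and N9 carries a hydrogen and a second nitrogen. In the product `C=[CH:3][O:2][C@@:5](C)(N)[NH:9]N` the vinyl carbon C3 sits on O2, and N9 sits on C5. C5 then has four different single-bonded neighbours: methyl, amino, O2 and N9, so it is a stereocentre as drawn. At the saddle point the reacting atoms C5, O2, C3 and N9 make a ring of four atoms.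

The geometries, saddle point and minima on both sides, were optimised at B3LYP-D3(BJ)/def2-SVP in the gas phase. Everything from another level is a single point on those structures.

Questions for later reading: how high is the climb at the geometry's own level? What do the other two levels give for it, and which way does each shift go?

Convention for these notes: unless something else is named, an energy here is an electronic energy at B3LYP-D3(BJ)/def2-SVP in the gas phase, and a barrier is counted from the separated molecules. For the geometry's own level the calculation finds a barrier of 57.4 kcal/mol in electronic energy above the separated molecules at B3LYP-D3(BJ)/def2-SVP in the gas phase.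

Next level by name, with the basis set kept, the single points yield a barrier of 63.8 kcal/mol in electronic energy above the separated molecules at B3LYP/def2-SVP//B3LYP-D3(BJ)/def2-SVP in the gas phase. As for the shift, set against B3LYP-D3(BJ)/def2-SVP, B3LYP/def2-SVP//B3LYP-D3(BJ)/def2-SVP raises the barrier, counted from the separated molecules, by 6.4 kcal/mol, both in electronic energy in the gas phase.

Then the third level, where the computed value is a barrier of 56.5 kcal/mol in electronic energy above the separated molecules at ωB97M-V/def2-TZVP//B3LYP-D3(BJ)/def2-SVP in the gas phase. Here, set against B3LYP-D3(BJ)/def2-SVP, ωB97M-V/def2-TZVP//B3LYP-D3(BJ)/def2-SVP moves the barrier, counted from the separated molecules, by 1.0 kcal/mol, which counts as about the same, both in electronic energy in the gas phase.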